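Which bonds change in the step `[CH2:8]=[CH:7][CH2:6][O:9][c:5]1c(cc(n(-c2cccc(-c3ccccc3)c2)[cH:3]1)[C@H](O)C)=O>>c1(ccccc1)-c1cc(N2C([C@@H](C)O)=CC(=O)[C:5]([C@H:3]2[CH2:8][CH:7]=[CH2:6])=[O:9])ccc1`, and what does the transition state between its two sides look like? The drawing shows the Claisen rearrangement of an allyl aryl ether. In the reactant, O9 joins C5 of a six-membered ring to an allyl chain made up of C6, C7 and C8, whose double bond is C8-C7. C6 and C8 each carry two hydrogens and no other group. In the ring, C5 lies between the carbonyl carbon and C3, and C3 carries one hydrogen and is bonded to the ring nitrogen. That nitrogen bears a phenyl ring with a second phenyl ring at its meta position, and the ring carbon on its other side bears a hydroxyethyl group. In the product, C8 is bonded to C3, and C6 and O9 are no longer bonded. Two bonds therefore change outright: C8-C3 forms and C6-O9 breaks. Four more must follow from the drawing: C5-C3 turns into a single bond, O9-C5 becomes double, C7-C6 becomes a double bond and C8-C7 drops to a single bond. The product has two adjacent carbonyl groups in the ring, and C3 has become a stereocentre.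

How long are the two bonds that are made and lost at the saddle point? The computed structure shows lengths of 2.16 Å for C8-C3 and 1.99 Å for C6-O9 at the saddle. Beside these stand C6-O9 measuring 1.44 Å at the reactant end of the path and C8-C3 measuring 1.54 Å at the end of the path. What of the bonding in the same structure? Here bond orders are Wiberg values, taken from GFN2-xTB. This structure carries C8-C3 with a bond order of 0.35 at the transition state and C6-O9 with a bond order of 0.36. How do the ring bonds at C5 compare? The computation shows C5-C3 with a bond order of 1.27 and O9-C5 with a bond order of 1.45. And the allyl chain? It shows C7-C6 with a bond order of 1.44 and C8-C7 with a bond order of 1.48.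

What is the barrier, and where does the product lie? As a convention, the zero is the reactant-side minimum, with gas-phase electronic energy, save where noted. The energies and geometries were produced by a neural network potential named OrbMol v2. The step has a barrier that comes to 34.2 kcal/mol. For the product side, the computation returns a reaction energy of 1.2 kcal/mol between the minima at either end. The path was followed from a single starting conformer. The potential imitates ωB97M-V with def2-TZVPD. To agree with DFT on similar steps, the energy of the saddle point was lowered by three tenths of a kcal/mol.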